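The forecaster looked at `C[C:7]1=[CH:9][C:3](=O)[C@:8]1(C)CC#N>>C/[C:7]([CH:9]=[C:3]=O)=[C:8](/C)CC#N` and thought that C3 would end up as the central carbon of a ketene. As drawn, from left to right, this step is an electrocyclic ring opening of a cyclobutenone to a vinylketene.

I check the drawing before going anywhere. The reactant `C[C:7]1=[CH:9][C:3](=O)[C@:8]1(C)CC#N` holds a ring of four carbon atoms. The product `C/[C:7]([CH:9]=[C:3]=O)=[C:8](/C)CC#N` holds no ring at all. I walk round the ring atom by atom. C3 carries the carbonyl oxygen. C9 carries a lone hydrogen and is doubly bonded to C7. C7 carries a methyl group. C8 carries a methyl group and a cyanomethyl group, and the drawing makes it a stereocentre. Now I cross the arrow. C3-C8 breaks. C3-C9 rises to a double bond. C7-C8 rises to a double bond. C9-C7 drops to a single bond. The oxygen stays on C3, and the cyanomethyl group stays on C8. That is all the drawing gives me, and I commit to it.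

Now the forecaster's road to a barrier. It reasoned that opening the four-membered ring would help. It expected the growing ketene to gain from conjugation with the new carbon-carbon double bond. It judged the forming tetrasubstituted alkene to be favourable. The forecaster thought that the saturated linker would keep the cyano group out of conjugation, so that group should shift the barrier only slightly. The forecaster concluded that the substitution would trim the barrier of the unsubstituted ring a little.

Then the shape of the saddle point. The forecaster pictured C3-C8 stretching until the reorganization of the electrons was committed. It inferred a stretch to a length typical of openings of four-membered rings. The forecaster concluded that the transition state would be central, neither very early nor very late.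

I leave the forecast there and open the calculation. I start with the bond that breaks. The optimised structures have C3-C8 at 1.57 Å at the reactant end of the path and C3-C8 at 2.14 Å at the transition state. The forecast of 2.15 Å for C3-C8 came out 0.01 Å too long, which counts as a hit.

What does the path look like between the two ends? The path has a single stage.

I need a yardstick for bonds and charges. The charges are IAO charges and the bond orders are of Wiberg's kind, in the IAO basis, at B3LYP-D3(BJ)/def2-SVP. At the saddle point I read C3-C8 with a bond order of 0.38 at the transition state, C3-C9 with a bond order of 1.36 and C7-C8 with a bond order of 1.30. The last bond of my list stands beside them, C9-C7 with a bond order of 1.36. I put the breaking bond on its own scale. C3-C8 stands at 60% of its change in bond order. The blind forecast that the transition state would be central does not hold: the saddle point is late.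

I want the charges at both ends of the breaking bond, each atom beside itself. For the carbonyl carbon I find 0.37 e on C3 at the reactant end of the path and 0.40 e on C3 at the transition state. For the quaternary carbon I find 0.00 e on C8 at the reactant end of the path and -0.07 e on C8 at the transition state.

Now energies, and I fix the convention once: barriers are counted from the minimum at the reactant end of the path; unless something else is named they are given in electronic energy, in the gas phase, at ωB97X-D/def2-TZVP//B3LYP-D3(BJ)/def2-SVP. I begin with the two ends of the path, where the calculation has a reaction energy in electronic energy between the minima at the two ends of the path at ωB97X-D/def2-TZVP//B3LYP-D3(BJ)/def2-SVP in the gas phase that comes to 5.6 kcal/mol.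

I take the medium next, one polar and one apolar. Going from the gas phase to the SMD (solvation model based on density) continuum model of acetonitrile at B3LYP-D3(BJ)/def2-SVP, in electronic energy, raises the barrier, counted from the reactant at its lowest located minimum, by 1.4 kcal/mol. Going from the gas phase to the SMD (solvation model based on density) continuum model of toluene at B3LYP-D3(BJ)/def2-SVP, in electronic energy, moves the barrier, counted from the reactant at its lowest located minimum, by 0.9 kcal/mol, which counts as about the same.

Last comes the height of the climb itself. Keeping the structures of the saddle point and of the minima on both sides as B3LYP-D3(BJ)/def2-SVP gave them, the barrier in electronic energy above the minimum at the reactant end of the path in the gas phase is 29.5 kcal/mol at B3LYP-D3(BJ)/def2-SVP, 28.1 kcal/mol at B3LYP-D3(BJ)/def2-TZVP, 32.3 kcal/mol at M06-2X/6-311+G(d,p), 34.9 kcal/mol at ωB97X-D/def2-SVP and 33.4 kcal/mol at ωB97X-D/def2-TZVP. The blind forecast of 30.0 kcal/mol for the barrier in electronic energy above the minimum at the reactant end of the path at ωB97X-D/def2-TZVP//B3LYP-D3(BJ)/def2-SVP in the gas phase came out 3.4 kcal/mol too low.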